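What changes in the bonds of this carbonyl azide on a benzene ring when it gives off dinitrogen, and how high is the barrier of that step?

Begin with the groups around the reacting atoms, as the labelled reaction draws them: `CC(=O)N(C)c1ccc[c:5]([C:3](=O)[N:6]=[N+:1]=[N-:9])c1>>CC(=O)N(C)c1ccc[c:5]([N:6]=[C:3]=O)c1.[N:1]#[N:9]`. As drawn, from left to right, this step is a Curtius rearrangement.

The reactant is a benzene ring with two substituents, and one ring carbon stands between the two ring carbons that carry them. One substituent is a nitrogen bearing a methyl group and an acetyl group. It stands the same on both sides of the arrow, and none of its bonds is among those that change. The other substituent sits on ring carbon C5, whose two ring neighbours each carry a hydrogen. Attached to C5 is the carbonyl carbon C3, which has a double bond to its oxygen and a single bond to N6. N6 opens the azide chain of N6, N1 and N9, drawn with a double bond from N6 to N1 and another from N1 to N9. The middle atom N1 carries a positive formal charge and the end atom N9 a negative one.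

Five bonds change between these labelled atoms. C5-C3 breaks, and N6-N1 breaks. A new bond, C5-N6, forms. C3-N6 rises to a double bond, and N1-N9 rises to a triple bond. What is new on the right is an isocyanate group on the ring: C5 now bears N6, and C3 bears N6 and its oxygen, each by a double bond. N1 and N9 depart as a neutral dinitrogen molecule.

Both barriers are electronic energies in the gas phase, counted from the reactant at its lowest located minimum, on geometries from B3LYP-D3(BJ)/def2-SVP. Between B3LYP/def2-SVP and B3LYP-D3(BJ)/def2-SVP this step's barrier moves by +0.4 kcal/mol: from 40.5 kcal/mol to 40.9 kcal/mol. Eight of ten of the 203 steps of its class computed alike show a move between -0.2 kcal/mol and +0.6 kcal/mol, with a median of +0.3 kcal/mol: this step lies inside that span. A small median move, +0.3 kcal/mol: on a next step of this class computed alike allow for 0.5 kcal/mol around the barrier at B3LYP/def2-SVP with the median added: so near the sum came to the barrier at B3LYP-D3(BJ)/def2-SVP in eight of ten or more of these steps. For this step the sum is 40.8 kcal/mol and the barrier at B3LYP-D3(BJ)/def2-SVP 40.9 kcal/mol: 0.1 kcal/mol apart, within the allowance. B3LYP-D3(BJ)/def2-SVP puts this step's barrier too high: on the same geometries ωB97M-V/def2-TZVP gives 31.7 kcal/mol.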